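Faced with `N#Cc1cccc([N:8]=[N+:3]=[N-:6])c1.C/[CH:1]=[CH:9]/C=O>>C[C@@H:1]1[N:6]=[N:3][N:8](c2cccc(C#N)c2)[C@H:9]1C=O`, the forecaster reasoned that the aldehyde group would make the carbon-carbon double bond electron poor. As drawn, from left to right, this step is a 1,3-dipolar cycloaddition of an azide to an alkene. Partner A is `N#Cc1cccc([N:8]=[N+:3]=[N-:6])c1`, which bears N3, N6 and N8, and partner B is `C/[CH:1]=[CH:9]/C=O`, which bears C1 and C9. Two bonds form, N8-C9 and N6-C1, and they close a five-membered ring through C1, N6, N3, N8 and C9. In the drawn product the aryl ring with its cyano group stands on N8, the aldehyde group on C9 and the methyl group on C1.

The forecaster reasoned that the cyano group would also withdraw density from partner A. The main orbital interaction was expected to run from the filled orbital of the azide into the empty orbital of the alkene. The forecaster mistook N6 for the more nucleophilic end of the azide, which is in fact the substituted nitrogen N8, and reasoned that C1 should be the more electrophilic end of the alkene. The forecaster concluded that N6-C1 should be the more advanced bond at the transition state and that N8-C9 should trail it. The methyl group on C1 was thought to keep that difference moderate. Both lengths were therefore expected to stay well above those of finished bonds, with N8-C9 noticeably the longer one.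

The barrier was expected to carry a cost on each side. Partner A would have to bend and give up some of its stabilisation, and partner B would have to twist slightly out of conjugation as its carbons pyramidalised. The forecaster reasoned that the electron-poor alkene would help against that cost. The forecaster judged that both forming bonds would still be short of their final lengths and that the ring would be only loosely closed. The forecaster concluded that the transition state would be central.

The path runs in one stage, and the saddle point carries a single imaginary frequency of 369i cm-1. The optimised structure there has an N8-C9 distance of 2.15 Å at the transition state. The forecast of 2.30 Å for N8-C9 is 0.15 Å longer than the calculated value and counts as a hit. The other forming bond comes out as an N6-C1 distance of 2.03 Å. The forecast of 2.10 Å for N6-C1 is 0.07 Å longer than the calculated value and counts as a hit. For scale, the finished ring has an N8-C9 distance of 1.46 Å at the product end of the path and an N6-C1 distance of 1.48 Å.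

Distances give one view of the saddle point, and the electron distribution gives another. By bond order is meant the Wiberg bond order in the IAO basis, by charge the IAO charge, at B3LYP-D3(BJ)/def2-SVP. The two forming bonds appear as N8-C9 with a bond order of 0.31 at the transition state and N6-C1 with a bond order of 0.43. The azide chain shows N8-N3 with a bond order of 1.40 and N3-N6 with a bond order of 2.05, and the alkene of partner B shows C9-C1 with a bond order of 1.42. Measured against the whole path, N8-C9 stands at 33% of its change in bond order, and N6-C1 stands at 44% of its change in bond order. The two forming bonds have made 38% of their change in bond order on average. On the position of the saddle point along the path, the blind forecast that the transition state would be central does not hold: the transition state is early.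

The remaining question is what it costs to reach this structure. For the energies, unless something else is named, barriers are counted from the separated molecules and given in electronic energy, in the gas phase, at B3LYP-D3(BJ)/def2-TZVP//B3LYP-D3(BJ)/def2-SVP. Over the whole step the calculation arrives at a reaction energy that comes to -16.8 kcal/mol between the separate, relaxed molecules of the two sides, in electronic energy at B3LYP-D3(BJ)/def2-TZVP//B3LYP-D3(BJ)/def2-SVP in the gas phase. The climb can be split into what each partner pays to change shape and what the two regain from each other. The 24.4 kcal/mol of electronic energy to distort partner A, the 8.9 kcal/mol of electronic energy to distort partner B and the electronic interaction energy of -20.6 kcal/mol between them add up to the barrier of 12.7 kcal/mol in electronic energy above the separated molecules at B3LYP-D3(BJ)/def2-SVP in the gas phase. The calculation then sets the climb at a barrier of 17.3 kcal/mol above the separated molecules, in electronic energy at B3LYP-D3(BJ)/def2-TZVP//B3LYP-D3(BJ)/def2-SVP in the gas phase. The blind forecast of 17.0 kcal/mol for the barrier in electronic energy above the separated molecules at B3LYP-D3(BJ)/def2-TZVP//B3LYP-D3(BJ)/def2-SVP in the gas phase lies 0.3 kcal/mol under the calculated value and counts as a hit. On the same geometries the more reliable ωB97M-V/def2-TZVP gives this step a barrier of 19.4 kcal/mol and a reaction energy of -27.0 kcal/mol.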